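`C/[C:9]([C:2](N)=[O:7])=[C:6](/C)N`

Look at the groups around the reacting atoms: C9 carries a methyl group and stands next to the carbonyl carbon C2, C2 carries an amino group and the carbonyl oxygen O7, and C6, at the other end of the carbon-carbon double bond from C9, carries a methyl group and an amino group. You have the reaction as drawn here: `C/[C:9]([C:2](N)=[O:7])=[C:6](/C)N>>C[C:9]1=[C:2](N)[O:7][C:6]1(C)N`. This step is classed by the bonds that change in it: a carbon-oxygen bond forms, a carbon-carbon single bond becomes a double bond, a carbon-carbon double bond becomes a single bond and a carbon-oxygen double bond becomes a single bond; the other members are steps that start from one molecule, taken from a public data set and computed anew, that share this pattern. The class takes in which changing bonds share an atom and leaves out all else in a structure; in size the members go up to 9 non-hydrogen atoms. What kind of molecule do you start from? An amide and an enamine in one open chain. Are there charges as drawn? None on either side, and no atom enters or leaves: reactant and product are isomers. Which two atoms have to meet? O7 and C6, which share no bond in the reactant: C6-O7 forms in this step. And the bonds between them? C9-C6 drops to a single bond, C2-C9 rises to a double bond, and C2-O7 drops to a single bond. What shape do you get at the saddle point? The reacting atoms C2, C9, C6 and O7 form a ring of four atoms. What is new in the product? A ring with O7 as the link between C2 and C6; C6 is now a saturated carbon bearing O7, and C2 bears O7 and its amino group on the double bond to C9. The geometries come from B3LYP-D3(BJ)/def2-SVP; the barriers, electronic energies in the gas phase, count from the minimum at the reactant end of the path. The barrier of this step: 42.0 kcal/mol at M06-2X/def2-TZVP; 39.0 kcal/mol at ωB97M-V/def2-TZVP; the move, -3.0 kcal/mol. That move has a median of -2.5 kcal/mol in its class (123 steps computed alike) and runs from -3.0 kcal/mol to -2.0 kcal/mol in eight of ten: this step lies at the lower edge of that span. For a next step computed alike expect the barrier at ωB97M-V/def2-TZVP within 0.5 kcal/mol of its barrier at M06-2X/def2-TZVP plus the class's median: of the steps counted, eight of ten or more bear that out. Taken as it is, this step's barrier at M06-2X/def2-TZVP misses the one at ωB97M-V/def2-TZVP by 3.0 kcal/mol; adding the median gives 39.5 kcal/mol and leaves 0.5 kcal/mol: within the allowance. This step is one of the 123 steps counted.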